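`F/[CH:6]=[CH:3]/[CH:8]=[CH2:5].c1cc(C[CH:9]=[O:7])co1`

Notes to self on this step. Fluorine sits on C6, one terminus of the diene, and the other terminus, C5, is a bare methylene end. On the other molecule C9 is the aldehyde carbon, double-bonded to O7, and it carries one hydrogen and a methylene link to a furan ring.

As drawn: `F/[CH:6]=[CH:3]/[CH:8]=[CH2:5].c1cc(C[CH:9]=[O:7])co1>>F[C@H:6]1[CH:3]=[CH:8][CH2:5][C@@H:9](Cc2ccoc2)[O:7]1`

The step drawn here, read from left to right, is a hetero-Diels-Alder reaction of a diene with a heterodienophile.

C5-C9 and C6-O7 are the bonds that form. C8-C3 rises to a double bond, while C5-C8, C3-C6 and C9-O7 each drop to a single bond. The transition state is endo, with a ring of six reacting atoms.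

How hard should this be? From the structures one would expect the carbonyl to be a poor partner for the diene, since its carbon-oxygen double bond should be strong and polarized. The forecaster thought the fluorine would neither activate the diene strongly nor deactivate it much. The forecaster judged the furylmethyl group to be a remote alkyl spacer with only a weak effect. It reasoned that an uncatalyzed thermal step of this sort should be demanding.

And the overall balance? The forecaster reasoned that three pi bonds would be traded for two new single bonds and one new carbon-carbon pi bond. Giving up a carbonyl pi bond should pay less than giving up an alkene pi bond, so the step was expected to release less than one with an all-carbon partner. Fluorine and the ring oxygen on the same carbon should add some driving force.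

From here on, energies are given in electronic energy at ωB97M-V/def2-TZVP//B3LYP-D3(BJ)/def2-SVP in the gas phase and a barrier is counted from the separated molecules, unless something else is named.

The calculation finds a barrier that comes to 21.1 kcal/mol above the separated molecules, in electronic energy at ωB97M-V/def2-TZVP//B3LYP-D3(BJ)/def2-SVP in the gas phase. As for the climb itself, the blind forecast of 27.0 kcal/mol for the barrier in electronic energy above the separated molecules at ωB97M-V/def2-TZVP//B3LYP-D3(BJ)/def2-SVP in the gas phase came out 5.9 kcal/mol too high.

Zero-point energy is the vibrational energy each structure keeps in its lowest vibrational state. With it included, the step shows a barrier that comes to 23.6 kcal/mol above the separated molecules, in electronic energy with zero-point energy at ωB97M-V/def2-TZVP//B3LYP-D3(BJ)/def2-SVP in the gas phase. Enthalpy comes next, with a barrier that comes to 22.4 kcal/mol above the separated molecules, in enthalpy at ωB97M-V/def2-TZVP//B3LYP-D3(BJ)/def2-SVP in the gas phase. Free energy opens with a barrier that comes to 37.2 kcal/mol above the separated molecules, in free energy (harmonic, 1 atm) at ωB97M-V/def2-TZVP//B3LYP-D3(BJ)/def2-SVP in the gas phase. Going from electronic energy to free energy (harmonic, 1 atm) at B3LYP-D3(BJ)/def2-SVP in the gas phase raises the barrier, counted from the separated molecules, by 16.1 kcal/mol. The treatment of low modes after Grimme gives a barrier that comes to 37.8 kcal/mol above the separated molecules, in free energy (low modes after Grimme, 1 atm) at ωB97M-V/def2-TZVP//B3LYP-D3(BJ)/def2-SVP in the gas phase. A change of standard state gives a barrier that comes to 35.3 kcal/mol above the separated molecules, in free energy (harmonic, 1 M) at ωB97M-V/def2-TZVP//B3LYP-D3(BJ)/def2-SVP in the gas phase. The same change on the Grimme treatment gives a barrier that comes to 35.9 kcal/mol above the separated molecules, in free energy (low modes after Grimme, 1 M) at ωB97M-V/def2-TZVP//B3LYP-D3(BJ)/def2-SVP in the gas phase.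

The step ends with a reaction energy that comes to -30.2 kcal/mol between the minima at the two ends of the path, in electronic energy at ωB97M-V/def2-TZVP//B3LYP-D3(BJ)/def2-SVP in the gas phase. A second figure is a reaction energy that comes to -28.2 kcal/mol between the minima at the two ends of the path, in electronic energy at B3LYP-D3(BJ)/def2-SVP in the gas phase. The step also has a reaction energy that comes to -35.5 kcal/mol between the separate, relaxed molecules of the two sides, in electronic energy at ωB97M-V/def2-TZVP//B3LYP-D3(BJ)/def2-SVP in the gas phase. On the overall balance, the blind forecast of -16.0 kcal/mol for the reaction energy in electronic energy between the separate, relaxed molecules of the two sides at ωB97M-V/def2-TZVP//B3LYP-D3(BJ)/def2-SVP in the gas phase came out 19.5 kcal/mol too high.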